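`COc1ccc([CH:6]=[N+:1]=[N-:5])cc1.FC(F)(F)[C:2]#[CH:8]`

Student: If a paper quotes one barrier for this cycloaddition, how far does that number depend on the level at which it was evaluated?

Tutor: Begin with the bonds. Two bonds form: C6-C2 forms, and N5-C8 forms. C6 is the carbon of `COc1ccc([CH:6]=[N+:1]=[N-:5])cc1` that carries the methoxyphenyl ring, and N5 is the terminal nitrogen of the same molecule. C2 is the alkyne carbon of `FC(F)(F)[C:2]#[CH:8]` that bears the trifluoromethyl group, and C8 is the alkyne carbon with the hydrogen. Inside the two molecules, C6-N1 drops to a single bond, and C2-C8 drops to a double bond. The result is `COc1ccc([C@H:6]2[N:1]=[N:5][CH:8]=[C:2]2C(F)(F)F)cc1`, where the trifluoromethyl group on C2 stands next to the carbon C6 with its aryl group. At the saddle point the reacting atoms C6, N1, N5, C8 and C2 form a ring of five atoms.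

Now to your question. The saddle point and the minima on both sides were optimised once, and every other level is a single point on those geometries. For the convention of what comes next, the level is B3LYP-D3(BJ)/def2-SVP in the gas phase and the energies are given in electronic energy, unless something else is named; a barrier is counted from the separated molecules.

What is open, then? What does each of the other three levels do to the barrier, which way, and by how much? And what are the barriers themselves?

Take the shifts one level at a time, starting with the one whose name stands closest to the geometry's own. In this calculation, set against B3LYP-D3(BJ)/def2-SVP, B3LYP/6-31G(d)//B3LYP-D3(BJ)/def2-SVP raises the barrier, counted from the separated molecules, by 6.2 kcal/mol, both in electronic energy in the gas phase. Going on to the next name, set against B3LYP-D3(BJ)/def2-SVP, M06-2X/def2-TZVP//B3LYP-D3(BJ)/def2-SVP raises the barrier, counted from the separated molecules, by 5.6 kcal/mol, both in electronic energy in the gas phase. For the remaining one, set against B3LYP-D3(BJ)/def2-SVP, ωB97X-D/6-311+G(d,p)//B3LYP-D3(BJ)/def2-SVP raises the barrier, counted from the separated molecules, by 3.9 kcal/mol, both in electronic energy in the gas phase.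

Those are differences; a paper quotes the barrier itself. In the same order of levels, the geometry's own level yields a barrier in electronic energy above the separated molecules at B3LYP-D3(BJ)/def2-SVP in the gas phase that comes to 5.4 kcal/mol. The single point that comes next has a barrier in electronic energy above the separated molecules at B3LYP/6-31G(d)//B3LYP-D3(BJ)/def2-SVP in the gas phase that comes to 11.6 kcal/mol. After it stands a barrier in electronic energy above the separated molecules at M06-2X/def2-TZVP//B3LYP-D3(BJ)/def2-SVP in the gas phase that comes to 11.0 kcal/mol. The list closes with a barrier in electronic energy above the separated molecules at ωB97X-D/6-311+G(d,p)//B3LYP-D3(BJ)/def2-SVP in the gas phase that comes to 9.3 kcal/mol.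

You may also ask what the step gives back once the ring is closed. How does the energy of the reaction come out at the same four levels? The optimisation level has a reaction energy in electronic energy between the separate, relaxed molecules of the two sides at B3LYP-D3(BJ)/def2-SVP in the gas phase that comes to -55.6 kcal/mol. The computed value next in line is a reaction energy in electronic energy between the separate, relaxed molecules of the two sides at B3LYP/6-31G(d)//B3LYP-D3(BJ)/def2-SVP in the gas phase that comes to -52.3 kcal/mol. Then comes a reaction energy in electronic energy between the separate, relaxed molecules of the two sides at M06-2X/def2-TZVP//B3LYP-D3(BJ)/def2-SVP in the gas phase that comes to -53.4 kcal/mol. At the end of the series stands a reaction energy in electronic energy between the separate, relaxed molecules of the two sides at ωB97X-D/6-311+G(d,p)//B3LYP-D3(BJ)/def2-SVP in the gas phase that comes to -59.8 kcal/mol.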